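Which bonds change in the step `C[N:2]=[N+:5]=[N-:1].CC(C)OC[C:6]#[CH:3]>>CC(C)OC[c:6]1[n:1][n:5][n:2](C)[cH:3]1`, what stands at the reacting atoms, and what does the calculation give for it?

The bonds to be made are N2-C3 and N1-C6, while the triple bond C3-C6 and the azide bonds N2-N5 and N5-N1 become bonds of a ring, with each of these pairs of atoms still joined.

The step drawn here, read from left to right, is a 1,3-dipolar cycloaddition of an azide to an alkyne.

On the left stands methyl azide `C[N:2]=[N+:5]=[N-:1]`, a chain of three nitrogen atoms: N2 carries the methyl group and is double-bonded to N5, which has the formal positive charge, and N5 is double-bonded to N1, which has the formal negative charge. Beside it stands isopropyl propargyl ether `[CH:3]#[C:6]COC(C)C`, a terminal alkyne: C3 carries one hydrogen, and C6 carries a methylene group joined to the oxygen of the ether. On the right stands one molecule, `CC(C)OC[c:6]1[cH:3][n:2](C)[n:5][n:1]1`, with a five-membered ring of three nitrogen atoms and two carbon atoms, and it carries no formal charge. The methyl group on N2 and the hydrogen on C3 stand on neighbouring ring atoms, and the methylene group stands on C6, the ring atom between C3 and N1.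

By reaction energy is meant the difference between the separate, relaxed molecules of the two sides; electronic energies in the gas phase are used throughout; both levels are run on one set of geometries, from B3LYP-D3(BJ)/def2-SVP.

For this step the calculation gives a reaction energy of -71.7 kcal/mol at B3LYP/def2-SVP and of -77.0 kcal/mol at B3LYP-D3(BJ)/def2-SVP, a shift of -5.3 kcal/mol.

Over 427 counted steps of this class, shifts run from -8.2 kcal/mol to -5.3 kcal/mol in eight cases of ten, with a median of -6.7 kcal/mol; among those counted, this step lies at the upper end of that span.

Given a further step of the class, take 6.7 kcal/mol off the value at B3LYP/def2-SVP, and the result estimates that step's reaction energy at B3LYP-D3(BJ)/def2-SVP, usually to within 1.5 kcal/mol, that span's farthest reach from its median; the margin tells how well the one level can stand in for the other in this class, not how accurate either is.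

Worked on this step, -71.7 kcal/mol less 6.7 kcal/mol makes -78.4 kcal/mol; the calculation at B3LYP-D3(BJ)/def2-SVP has -77.0 kcal/mol; the difference, 1.4 kcal/mol, is inside the margin.

How often such an estimate holds was counted on some computed cases of the class; for further cases it may hold less often.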